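Chloro and hydrogen side by side, for later me. The chloro member is drawn `Cl[C:4]#[N+:6][O-:8].C[C:1](C)=[N:5]C(F)(F)F>>C[C:1]1(C)[O:8][N:6]=[C:4](Cl)[N:5]1C(F)(F)F` and the hydrogen member `[CH:4]#[N+:6][O-:8].C[C:1](C)=[N:5]C(F)(F)F>>C[C:1]1(C)[O:8][N:6]=[CH:4][N:5]1C(F)(F)F`. Read the two lines against each other and one thing differs: chlorine sits on C4 in one, hydrogen in the other. The partner is the same in both, `C[C:1](C)=[N:5]C(F)(F)F`, with two methyl groups on C1 and a trifluoromethyl group on N5.

Now what all five members share. C4-N5 and O8-C1 are the two new bonds, and both form in the same step. C4-N5 joins the carbon that bears the varied group to the nitrogen of the partner; O8-C1 joins the oxygen to the carbon with the two methyl groups. The reacting atoms C4, N6, O8, C1 and N5 form a ring of five at the transition state. N5-C1 drops to a single bond. C4-N6 is drawn triple on the left of the arrow and double on the right. The plus on N6 and the minus on O8 are gone in the product, which carries no formal charge.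

The other three members change that same position: `[O-:8][N+:6]#[C:4]Br` is the reactant of the bromo member, `C[C:4]#[N+:6][O-:8]` that of the methyl member, `[O-:8][N+:6]#[C:4]C(F)(F)F` that of the trifluoromethyl member. The group on C4 is bonded directly to an atom that takes up a new bond, and it stays on that carbon in the product, on the ring between N5 and N6. O8 lies two bonds from C4, through N6. By the atom attached to C4 the members fall into three groups: chloro and bromo carry a halogen, methyl and trifluoromethyl carry a carbon, and hydrogen stands by itself. The ring size at the transition state and the bonds that form stay the same across these groups.

What is open, then? How high is the barrier for each member, which other quantity changes along with it, and how do the two new bonds stand at the saddle point?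

Before any energy, the convention: energies are given in electronic energy at ωB97M-V/def2-TZVP//B3LYP-D3(BJ)/def2-SVP in the gas phase, unless something else is named, and a barrier is counted from the separated molecules. How high are the barriers? In rising order of the barrier in electronic energy above the separated molecules at ωB97M-V/def2-TZVP//B3LYP-D3(BJ)/def2-SVP in the gas phase: the chloro member, 7.6 kcal/mol; the bromo member, 9.3 kcal/mol, and the methyl member, 9.3 kcal/mol, about the same; the trifluoromethyl member, 11.1 kcal/mol; the hydrogen member, 12.8 kcal/mol. The calculation finds a range of 5.2 kcal/mol between the lowest and the highest value of the barrier in electronic energy above the separated molecules at ωB97M-V/def2-TZVP//B3LYP-D3(BJ)/def2-SVP in the gas phase in the series.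

Now the reaction energies. In rising order of the reaction energy in electronic energy between the separate, relaxed molecules of the two sides at ωB97M-V/def2-TZVP//B3LYP-D3(BJ)/def2-SVP in the gas phase: the chloro member, -51.4 kcal/mol; the bromo member, -48.1 kcal/mol; the trifluoromethyl member, -45.7 kcal/mol, and the methyl member, -44.9 kcal/mol, about the same; the hydrogen member, -43.8 kcal/mol. Does the reaction energy go along with the barrier here? Among the five members, in every pair that differs in both, the lower barrier in electronic energy above the separated molecules at ωB97M-V/def2-TZVP//B3LYP-D3(BJ)/def2-SVP in the gas phase goes with the lower reaction energy between the separate, relaxed molecules of the two sides; in one further pair the barrier differs though the reaction energy does not.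

Next, the geometry at the saddle point, two distances per member, one for each new bond. The optimised structures have C4-N5 at 2.12 Å and O8-C1 at 2.30 Å at the transition state of the chloro member, then C4-N5 at 2.10 Å and O8-C1 at 2.27 Å at the transition state of the bromo member, then C4-N5 at 2.10 Å and O8-C1 at 2.16 Å at the transition state of the methyl member. The remaining two have C4-N5 at 2.02 Å and O8-C1 at 2.47 Å at the transition state of the trifluoromethyl member and C4-N5 at 2.05 Å and O8-C1 at 2.32 Å at the transition state of the hydrogen member. And the C4-N5 distance at the transition state, does it go with the barrier? Among the five members, in every pair that differs in both, the lower barrier in electronic energy above the separated molecules at ωB97M-V/def2-TZVP//B3LYP-D3(BJ)/def2-SVP in the gas phase goes with the longer C4-N5 distance at the transition state; in three further pairs the barrier differs though that distance does not. And the O8-C1 distance, does it go with the barrier? Among the five members, in five of the seven pairs that differ in both, the lower barrier in electronic energy above the separated molecules at ωB97M-V/def2-TZVP//B3LYP-D3(BJ)/def2-SVP in the gas phase goes with the shorter O8-C1 distance at the transition state, in the other two with the longer: the two do not go one way together; in two further pairs the barrier differs though that distance does not.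

How far have the two new bonds come at the saddle point? For this question, the bond orders are of Wiberg's kind, in the IAO basis, at B3LYP-D3(BJ)/def2-SVP. In the calculation, the transition state is early in all five members. For each member I want two things in these notes: the average progress of the two forming bonds, and how evenly they change. On progress, the two forming bonds have made 23% of their change in bond order on average at the transition state of the chloro member; the two forming bonds have made 25% of their change in bond order on average at the transition state of the bromo member; the two forming bonds have made 29% of their change in bond order on average at the transition state of the methyl member. For the remaining two, the two forming bonds have made 24% of their change in bond order on average at the transition state of the trifluoromethyl member, and the two forming bonds have made 26% of their change in bond order on average at the transition state of the hydrogen member.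

How evenly do the two bonds change? The computed values are a synchronicity of 0.89 at the transition state of the chloro member, a synchronicity of 0.90 at the transition state of the bromo member and a synchronicity of 1.00 at the transition state of the methyl member. The remaining two come out with a synchronicity of 0.70 at the transition state of the trifluoromethyl member and a synchronicity of 0.84 at the transition state of the hydrogen member. One member has a fact of its own worth keeping: at the transition state of the methyl member, O8-C1 and C4-N5 are about equally far along.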